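Notes to self on what "the barrier" of this ring closure means. Start from the drawing, `COC(=O)O[C:9](/[CH:3]=[CH:5]\[CH:2]=[CH2:6])=[CH2:8]>>COC(=O)O[C:9]1=[CH:3][CH:5]=[CH:2][CH2:6][CH2:8]1`. The reacting chain is six carbons long, running C8, C9, C3, C5, C2, C6. Both ends, C8 and C6, are plain methylene carbons. The only substituent sits on C9, next to the C8 end: an oxygen that belongs to a methyl carbonate group. The middle double bond is drawn cis. One bond forms, C6-C8, and that closes the chain into a six-membered ring in `COC(=O)OC1=CC=CCC1`.

The forecaster reasoned that the cis middle bond should spare the step any isomerisation cost. It expected the reactant to rest in an extended shape, so that folding the chain for closure would add to the climb. The forecaster thought the carbonate oxygen, sitting on an inner carbon, would shift the barrier only slightly. The bare methylene ends were expected to put nothing in the way. For the reaction energy, the forecaster argued that trading a pi bond for a sigma bond should release energy, and that the product would keep its conjugation.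

Convention before any number: barriers are counted from the reactant at its lowest located minimum; unless something else is named they are given in electronic energy, in the gas phase, at ωB97M-V/def2-TZVP//B3LYP-D3(BJ)/def2-SVP. For the saddle point the calculation finds a barrier of 29.0 kcal/mol in electronic energy above the reactant at its lowest located minimum at ωB97M-V/def2-TZVP//B3LYP-D3(BJ)/def2-SVP in the gas phase. On the height of the climb, the blind forecast of 31.0 kcal/mol for the barrier in electronic energy above the reactant at its lowest located minimum at ωB97M-V/def2-TZVP//B3LYP-D3(BJ)/def2-SVP in the gas phase lies 2.0 kcal/mol over the calculated value and counts as a hit. The two sides of the step are separated by a reaction energy of -22.0 kcal/mol in electronic energy between the separate, relaxed molecules of the two sides at ωB97M-V/def2-TZVP//B3LYP-D3(BJ)/def2-SVP in the gas phase. The blind forecast of -17.0 kcal/mol for the reaction energy in electronic energy between the separate, relaxed molecules of the two sides at ωB97M-V/def2-TZVP//B3LYP-D3(BJ)/def2-SVP in the gas phase lies 5.0 kcal/mol over the calculated value.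

Now the kinds of energy. With vibrations at their lowest level included, I get a barrier of 28.7 kcal/mol in electronic energy with zero-point energy above the reactant at its lowest located minimum at ωB97M-V/def2-TZVP//B3LYP-D3(BJ)/def2-SVP in the gas phase. The thermal step on from there: going from electronic energy to enthalpy at B3LYP-D3(BJ)/def2-SVP in the gas phase moves the barrier, counted from the reactant at its lowest located minimum, by 0.9 kcal/mol, which counts as about the same. The free energy of activation is the difference in free energy between saddle point and reactant, the quantity that enters a rate expression. In its harmonic form the step has a barrier of 29.5 kcal/mol in free energy (harmonic, 1 atm) above the reactant at its lowest located minimum at ωB97M-V/def2-TZVP//B3LYP-D3(BJ)/def2-SVP in the gas phase. Treating the soft vibrations differently leaves a barrier of 29.3 kcal/mol in free energy (low modes after Grimme, 1 atm) above the reactant at its lowest located minimum at ωB97M-V/def2-TZVP//B3LYP-D3(BJ)/def2-SVP in the gas phase. Changing the standard state gives a barrier of 29.5 kcal/mol in free energy (harmonic, 1 M) above the reactant at its lowest located minimum at ωB97M-V/def2-TZVP//B3LYP-D3(BJ)/def2-SVP in the gas phase.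

Then the same geometries at other levels: the barrier in electronic energy above the reactant at its lowest located minimum in the gas phase, always with the saddle point and the minima on both sides as optimised at B3LYP-D3(BJ)/def2-SVP, comes to 27.0 kcal/mol at B3LYP-D3(BJ)/def2-SVP, 25.6 kcal/mol at PBE0-D3(BJ)/def2-SVP, 28.4 kcal/mol at ωB97X-D/def2-SVP and 29.0 kcal/mol at ωB97M-V/def2-TZVP. Against the geometry's own level, going from B3LYP-D3(BJ)/def2-SVP to PBE0-D3(BJ)/def2-SVP//B3LYP-D3(BJ)/def2-SVP, in electronic energy in the gas phase, lowers the barrier, counted from the reactant at its lowest located minimum, by 1.4 kcal/mol. The other way round, going from B3LYP-D3(BJ)/def2-SVP to ωB97X-D/def2-SVP//B3LYP-D3(BJ)/def2-SVP, in electronic energy in the gas phase, raises the barrier, counted from the reactant at its lowest located minimum, by 1.4 kcal/mol.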